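Notes on one elimination. The forecaster could see the structures, the bonds that change, the level and the medium. It could see no number of the calculation, and that is the whole point of these notes.

The step as drawn: `COC(OC)[CH2:9][CH2:3][S@:2](C)=[O:8]>>COC(OC)[CH:9]=[CH2:3].C[S:2][OH:8]`.

Reading the left side first: C9 carries the dimethoxymethyl group and H9, C3 links C9 to the sulfur S2, and S2 bears a methyl group and the doubly bonded oxygen O8. On the right stand an alkene, with C9 double-bonded to C3, and a small molecule in which S2 keeps its methyl group and carries O8, and O8 carries the former H9. The two methoxy groups stay where they are and take no part in the drawn change. So H9-C9 and C3-S2 break, H9-O8 forms, S2-O8 drops to a single bond, and C9-C3 rises to a double bond.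

The step drawn here, read from left to right, is a sulfoxide syn elimination.

The forecaster argued that the dimethoxymethyl group would not strongly acidify H9 and would not support the new alkene by conjugation. The forecaster reasoned that the methyl group on sulfur would give the departing fragment no aryl stabilisation. It reasoned that no solvent would be there to assist the transition state. The forecaster concluded that these points would push the barrier up. The forecaster pictured C3-S2 as well stretched at the transition state but still unbroken. It expected H9-C9 to be elongated, with H9 near the midpoint of its transfer to O8. The forecaster reasoned that the hydrogen motion would be the defining coordinate. It concluded that the transition state would be central.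

Now the energy, since that comes first for me when I reread this. Barriers are counted from the minimum at the reactant end of the path; unless something else is named they are given in electronic energy, in the gas phase, at ωB97M-V/def2-TZVP//B3LYP-D3(BJ)/def2-SVP. For this elimination the calculation gives a 31.6 kcal/mol barrier in electronic energy above the minimum at the reactant end of the path at ωB97M-V/def2-TZVP//B3LYP-D3(BJ)/def2-SVP in the gas phase. The blind forecast of 29.0 kcal/mol for the barrier in electronic energy above the minimum at the reactant end of the path at ωB97M-V/def2-TZVP//B3LYP-D3(BJ)/def2-SVP in the gas phase was 2.6 kcal/mol too low. For the whole step the computed figure is a reaction energy in electronic energy between the minima at the two ends of the path at ωB97M-V/def2-TZVP//B3LYP-D3(BJ)/def2-SVP in the gas phase that comes to 11.4 kcal/mol.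

Geometry next, beginning at the carbon that gives up its hydrogen. The optimised structures have an H9-C9 distance of 1.11 Å at the reactant end of the path and an H9-C9 distance of 1.36 Å at the transition state. The forecast of 1.35 Å for H9-C9 was 0.01 Å too short, which counts as a hit.

Over to the bond to sulfur. Here the path opens with a C3-S2 distance of 1.88 Å at the reactant end of the path and arrives at a C3-S2 distance of 2.39 Å at the transition state. The forecast of 2.30 Å for C3-S2 was 0.09 Å too short, which counts as a hit.

The receiving oxygen is worth a line too, with an H9-O8 distance of 1.25 Å and then an H9-O8 distance of 0.98 Å at the product end of the path.

Now the electrons, for which I need the convention written down. The charges are IAO charges and the bond orders are of Wiberg's kind, in the IAO basis, at B3LYP-D3(BJ)/def2-SVP. S2 goes from 1.02 e on S2 at the reactant end of the path to 0.64 e on S2 at the transition state, and O8 goes from -0.87 e on O8 at the reactant end of the path to -0.69 e on O8 at the transition state. H9 goes from 0.16 e on H9 at the reactant end of the path to 0.24 e on H9 at the transition state, and C3 goes from -0.38 e on C3 at the reactant end of the path to -0.26 e on C3 at the transition state.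

The saddle point carries an H9-O8 bond order of 0.44, an H9-C9 bond order of 0.44 and a C3-S2 bond order of 0.44. The carbon-carbon link in the same structure has a C9-C3 bond order of 1.36. The bond order of H9-C9 at the transition state, 0.44, and that of C3-S2, 0.44, are about the same.

Measured as progress, H9-C9 stands at 53% of its change in bond order at the transition state, and H9-O8 stands at 51% of its change in bond order. At the transition state, H9-C9 and H9-O8 are about equally far along. C3-S2 stands at 48% of its change in bond order at the transition state. Along the path H9-C9 and H9-O8 change together, and along the path the bonds change in one stage. On average the three forming and breaking bonds stand at 50% of their change in bond order at the transition state. The blind forecast that the transition state would be central holds: the transition state is central.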